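What becomes of this amine oxide, and what separates the two sides of the step?

Look at the drawing of the step: `CC(=O)N(C)[C@H:9](C)[CH2:3][N+:8](C)(C)[O-:6]>>CC(=O)N(C)[C:9](C)=[CH2:3].C[N:8](C)[OH:6]`.

As drawn, from left to right, this step is a Cope elimination.

The left side is one molecule, `CC(=O)N(C)[C@H:9](C)[CH2:3][N+:8](C)(C)[O-:6]`, an amine oxide and an amide at once. C3 is a methylene carbon joined to N8, which carries two methyl groups and O6; N8 bears a formal plus charge and O6 a formal minus charge. Next to C3 stands C9, a stereocentre as drawn, with H9, a methyl group and the amide nitrogen on it. The right side is two molecules. One is `[CH2:3]=[C:9](C)N(C)C(C)=O`, an enamide with its methylene end at C3 and with C9 a stereocentre no longer. The other is `C[N:8](C)[OH:6]`, dimethylhydroxylamine, in which N8 and O6 carry no formal charge. Between the two sides, two bonds break: H9-C9 and C3-N8. One bond is new, H9-O6, and it puts the hydrogen from C9 on the oxygen. C9-C3 rises to a double bond.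

The two reaction energies told here are taken between the separate, relaxed molecules of the two sides, as the product side's energy less the reactant side's; a single level serves throughout, B3LYP-D3(BJ)/def2-SVP in the gas phase, for geometries and harmonic frequencies too; the class is one in which one molecule becomes two; each species counts as an ideal gas at 1 atm, 298.15 K. This step's reaction energy is 5.3 kcal/mol in electronic energy and -12.8 kcal/mol in free energy: a correction of -18.1 kcal/mol. One molecule ends as two, so vibration has turned into free motion: the entropy term alone comes to -14.7 kcal/mol; beside the entropy term stands -3.4 kcal/mol of zero-point energy and thermal enthalpy. Over all 8,144 computed steps in which one molecule becomes two, whatever their class, none larger than 24 non-hydrogen atoms, the corrections centre on a median of -15.1 kcal/mol, with four in five between -17.1 kcal/mol and -13.3 kcal/mol; without a class to go by, the estimate is the electronic reaction energy less 15.1 kcal/mol, give or take 2.0 kcal/mol. That margin comes from the steps counted, most of which lose a small molecule, and does not hold for every class: many steps that split a molecule take off about 18 kcal/mol. In this one class 66 steps are counted: median correction -17.1 kcal/mol, four fifths of them between -18.4 kcal/mol and -16.2 kcal/mol; this step's own correction lies inside that range. To estimate the reaction energy in free energy of a further step of this class, take 17.1 kcal/mol off its electronic reaction energy and allow 1.3 kcal/mol (how far that range reaches from its median); the margins told here describe the correction's spread, not the reaction energy's accuracy. This step by the coarser rule: -9.8 kcal/mol, against -12.8 kcal/mol from the calculation, a gap of 3.0 kcal/mol, outside that rule's margin of 2.0 kcal/mol. By the class's rule the estimate is 5.3 kcal/mol less 17.1 kcal/mol, or -11.8 kcal/mol: a gap of 1.0 kcal/mol to the computed -12.8 kcal/mol, inside that rule's margin of 1.3 kcal/mol; on this step the class's rule is the closer of the two.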